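What has to be made and broken to get across `Fc1ccc([C:1]#[N+:8][CH2-:9])cc1.c1cc(C[C:4]#[CH:5])co1>>Fc1ccc([C:1]2=[N:8][CH2:9][CH:5]=[C:4]2Cc2ccoc2)cc1`, and what do the structures on each side look like?

Two bonds have to be made, C1-C4 and C9-C5, and as drawn none has to be broken outright. As drawn, from left to right, this step is a 1,3-dipolar cycloaddition of a nitrile ylide to an alkyne. The ylide is `[CH2-:9][N+:8]#[C:1]c1ccc(F)cc1`. Its C1 carries a benzene ring with a fluorine para to it and is triply bonded to N8, which has a formal positive charge; N8 is bonded to C9, a methylene end with a formal negative charge. The alkyne is `[CH:5]#[C:4]Cc1ccoc1`. Its C5 is a terminal carbon bearing one hydrogen, and C4 bears a methylene group that links it to a furan ring, at the ring carbon one atom removed from the oxygen. The product is `Fc1ccc([C:1]2=[N:8][CH2:9][CH:5]=[C:4]2Cc2ccoc2)cc1`, a neutral molecule with no formal charges. Its five-membered ring runs C1, N8, C9, C5, C4 and back to C1. C1 and N8 share a double bond in that ring, where the ylide has a triple bond. C4-C5, a triple bond in the alkyne, is a double bond in the ring. The new C1-C4 bond joins two carbons that each carry a substituent, the benzene ring on C1 and the methylene link to the furan on C4. The new C9-C5 bond joins two carbons that carry hydrogens, two on C9 and one on C5.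

Only the level of the energy changes: the geometries are those of B3LYP-D3(BJ)/def2-SVP; the energies are electronic, in the gas phase; each reaction energy is taken between the separate, relaxed molecules of the two sides. For this step the calculation gives a reaction energy of -92.2 kcal/mol at B3LYP-D3(BJ)/def2-SVP and of -94.8 kcal/mol at ωB97M-V/def2-TZVP, a shift of -2.6 kcal/mol. For this class (296 counted steps), shifts run from -4.5 kcal/mol to -2.2 kcal/mol in eight cases of ten, with a median of -2.9 kcal/mol; among those counted, this step lies inside that span. On a further step of the class, the reaction energy at ωB97M-V/def2-TZVP is estimated as the one at B3LYP-D3(BJ)/def2-SVP less 2.9 kcal/mol, give or take 1.6 kcal/mol, as far as that span reaches from the median; what the margin covers is the shift's spread among the counted steps, not the error of either level. On this step: -92.2 kcal/mol less 2.9 kcal/mol gives -95.1 kcal/mol; the calculation at ωB97M-V/def2-TZVP has -94.8 kcal/mol; the difference, 0.3 kcal/mol, is inside the margin.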